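Picture yourself handed two drawings and nothing else. The forecaster thought at once of one ring-shaped passage from reactant to product. Here is what lay on the desk: the reactant `c1cc[c:8]([CH-:6][O:7][CH2:3][CH:2]=[CH2:9])cc1` and the product `c1cc[c:8]([C@@H:6]([CH2:9][CH:2]=[CH2:3])[O-:7])cc1`.

Read the drawings with me. In the reactant, C6 bears the formal negative charge; it is bonded to the phenyl carbon C8 and to O7. O7 is bonded to C3, C3 to C2, and C2 is doubly bonded to the terminal carbon C9. In the product the charge stands on O7, and C6 carries the allyl group through C9. Two bonds must therefore change as drawn. C9-C6 forms. C3-O7 breaks. Count the atoms involved: C6, O7, C3, C2 and C9, so the reacting atoms make a ring of five.

How did the reasoning go from there? The forecaster reasoned that moving the negative charge from a benzylic carbon onto oxygen should release a great deal of energy. It expected this release to be pronounced with no counterion present, so the saddle point should come early on the path. What about the height of the climb? The forecaster argued that the phenyl group should steady the carbanion and make it a tamer nucleophile, which would push the barrier up. It also expected the unsubstituted end carbon to be open to approach, which should keep the climb within bounds. On geometry, the forecaster pictured a carbon-oxygen bond stretched beyond its normal length but still holding. The new carbon-carbon contact was expected to be still long, as would suit an early saddle point.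

Now to the calculation. Where do the two bonds stand at the saddle point? The calculation gives lengths of 2.85 Å for C9-C6 and 1.70 Å for C3-O7 at the transition state. For reference, it gives C3-O7 at 1.43 Å at the reactant end of the path, and it gives C9-C6 at 1.62 Å at the product end of the path.

Distances are one measure; bond orders are another. A word on definitions: by bond order is meant the Wiberg bond order in the IAO basis, by charge the IAO charge, at B3LYP-D3(BJ)/def2-SVP. The calculation finds that C3-O7 stands at 34% of its change in bond order at the transition state, and that C9-C6 stands at 13% of its change in bond order. Which of the two moves ahead? According to the calculation, at the transition state, C3-O7 is further along than C9-C6. As for the course of the whole event, the path runs in two stages through a single transition state, with no minimum between them.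

You now want the energies, and they need a convention: the level is ωB97M-V/def2-TZVP//B3LYP-D3(BJ)/def2-SVP in the gas phase and the energies are given in enthalpy, unless something else is named; a barrier is counted from the minimum at the reactant end of the path. The calculation gives a 7.0 kcal/mol barrier in enthalpy above the minimum at the reactant end of the path at ωB97M-V/def2-TZVP//B3LYP-D3(BJ)/def2-SVP in the gas phase. For the whole step it gives a reaction energy of -26.6 kcal/mol in enthalpy between the minima at the two ends of the path at ωB97M-V/def2-TZVP//B3LYP-D3(BJ)/def2-SVP in the gas phase.

Let us go through the guesses one at a time. On the place of the saddle point along the path: the blind forecast that the transition state would be early holds: the saddle point is early. On the new carbon-carbon contact: the blind forecast of 2.32 Å for C9-C6 at the transition state came out 0.53 Å too short. On the bond to oxygen: the forecast of 1.98 Å for C3-O7 came out 0.28 Å too long. And on the height of the climb: the blind forecast of 16.0 kcal/mol for the barrier in enthalpy above the minimum at the reactant end of the path at ωB97M-V/def2-TZVP//B3LYP-D3(BJ)/def2-SVP in the gas phase came out 9.0 kcal/mol too high.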